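The reaction `C[C:6](=[CH2:5])[CH-:3][N+:1]#[C:7]c1ccc(Br)cc1>>C[C:6]1=[CH:3][N:1]=[C:7](c2ccc(Br)cc2)[CH2:5]1` has one bond to make and none to break outright: C7-C5 forms between the nitrile carbon and the methylene end of the alkene. The reactant is a nitrile ylide. N1 carries the positive formal charge and is triply bonded to C7, while C3, the carbanion carbon, carries the negative formal charge and one hydrogen and is singly bonded to N1. C7 bears a phenyl ring with a bromine atom para to the point of attachment. On its other side, C3 is singly bonded to C6, which bears a methyl group and is doubly bonded to the terminal carbon C5. Along with the new bond, the drawing demands changes in the chain between the two ends. C6-C5 drops to a single bond, C3-C6 rises to a double bond, and C7-N1 drops to a double bond. The product is uncharged and contains a new five-membered ring with one nitrogen atom. In that ring, C5 is a methylene carbon bonded to both C7 and C6.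

This reaction's class has a card (the numbers of one class's reactions, counted together), which rests on 53 reactions of our own computing; each is, as drawn, a 1,5-electrocyclisation of a C-vinyl nitrile ylide; without exception they start from a nitrile ylide with a prop-1-en-2-yl group on the carbanion carbon and a carbon group on the nitrile carbon, a C-vinyl nitrile ylide with methyl on the nitrile carbon and a group on the inner carbon of the vinyl group or a C-vinyl nitrile ylide with a para-substituted phenyl ring on the nitrile carbon. The setting: electronic energy, ωB97M-V/def2-TZVP//B3LYP-D3(BJ)/def2-SVP, the gas phase; a barrier is measured from the minimum at the reactant end of the path. The card's barriers have a median of 9.9 kcal/mol; eight of ten lie between 9.1 kcal/mol and 10.8 kcal/mol. On its own members, one left out at a time, the card's estimate errs by 0.6 kcal/mol on the mean and stays within two kcal/mol for 100% of them. The estimate for this reaction is 9.9 kcal/mol: the median of the members beside it. This reaction's calculated barrier is 9.5 kcal/mol. Among the card's barriers this one lies inside the span that holds eight of ten. By 0.4 kcal/mol the estimate is too high: a miss smaller than the card's mean error, 0.6 kcal/mol. At the saddle point, the card has C7-C5 between 2.43 Å and 2.46 Å in eight of ten reactions and estimates 2.45 Å; calculated: 2.45 Å.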